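A first look at the structures takes in the whole step: `Clc1ccccc1[N+:11]#[C-:10].CO[c:9]1[n:1][n:5][c:2](OC)[n:7][n:4]1>>CO[C@@:9]12[C:10](=[N:11]c3ccccc3Cl)[C@@:2](OC)([N:5]=[N:1]1)[N:7]=[N:4]2`. As drawn, from left to right, this step is a [4+1] cycloaddition of an isocyanide to a 1,2,4,5-tetrazine. Partner A is `[C-:10]#[N+:11]c1ccccc1Cl`, which bears C10 and N11, and partner B is `CO[c:9]1[n:1][n:5][c:2](OC)[n:7][n:4]1`, which bears N1, C2, N4, N5, N7 and C9. The ring of partner B has six members, C9, N1, N5, C2, N7 and N4 in that sequence, so C9 and C2 stand opposite each other, and each of these two carbons bears a methoxy group. Two bonds form, C10-C9 and C10-C2, and C10 ends up bonded to both ring carbons. In the product, N5-N1 and N4-N7 are drawn as double bonds, the four links from C9 and C2 to nitrogen are drawn as single bonds, and N11, with its chloroaryl group, is an imine nitrogen.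

The forecaster reasoned that the lone pair on C10 would go into the low empty orbital of the tetrazine. It expected the two methoxy groups to make the ring a poorer acceptor and to raise the barrier somewhat. It also expected the ortho chlorine to make C10 a slightly poorer donor, and that effect should nudge the barrier up as well. The forecaster concluded with one figure for the barrier in electronic energy above the separated molecules. The forecaster pictured C10 with its lone pair directed at one ring carbon. The other ring carbon would be reached only as C10 tilted in. It expected two unequal forming bonds in spite of the equivalence of C9 and C2, with C10-C2 the shorter one and C10-C9 the longer. The transition state should be central on the path.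

In the calculation the saddle point has a single imaginary frequency of 251i cm-1. The optimised structure has C10-C9 measuring 2.01 Å at the transition state. The forecast of 2.48 Å for C10-C9 was 0.47 Å too long. The other new bond appears with C10-C2 measuring 1.95 Å. The forecast of 2.12 Å for C10-C2 was 0.17 Å too long. The product has C10-C9 measuring 1.58 Å at the product end of the path and C10-C2 measuring 1.56 Å.

The bond orders are of Wiberg's kind, in the IAO basis and the charges are IAO charges, at B3LYP-D3(BJ)/def2-SVP. The saddle point carries a C10-C9 bond order of 0.38 at the transition state and a C10-C2 bond order of 0.43. Within the ring, the links between nitrogens show an N4-N7 bond order of 1.60 and an N5-N1 bond order of 1.60. At C9 the ring bonds show a C9-N4 bond order of 1.15 and a C9-N1 bond order of 1.15. At C2 they show an N7-C2 bond order of 1.14 and a C2-N5 bond order of 1.13. The link to the aryl-bearing nitrogen shows a C10-N11 bond order of 2.35. How far have the forming bonds come? C10-C9 has made 46% of its change in bond order, and C10-C2 has made 50% of its change in bond order. On average the two forming bonds stand at 48% of their change in bond order. The blind forecast that the transition state would be central holds: the transition state is central.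

Turning to the charges, partner A has given up 0.17 e of charge at the transition state, and partner B has taken up 0.17 e of charge at the transition state. The terminal carbon shows a charge of -0.07 e on C10 at the reactant end of the path and then a charge of 0.09 e on C10 at the transition state.

What does it cost to reach this structure? What follows is electronic energy at ωB97M-V/def2-TZVP on geometries from B3LYP-D3(BJ)/def2-SVP in the gas phase, with each barrier counted from the separated molecules, wherever nothing else is named. The 0.9 kcal/mol of electronic energy to distort partner A, the 35.3 kcal/mol of electronic energy to distort partner B and the electronic interaction energy of -20.0 kcal/mol between them add up to the barrier of 16.2 kcal/mol in electronic energy above the separated molecules at B3LYP-D3(BJ)/def2-SVP in the gas phase. Solvent enters next. At B3LYP-D3(BJ)/def2-SVP, in electronic energy, the SMD (solvation model based on density) continuum model of acetonitrile in place of the gas phase raises the barrier, counted from the separated molecules, by 1.5 kcal/mol. At B3LYP-D3(BJ)/def2-SVP, in electronic energy, the SMD (solvation model based on density) continuum model of toluene in place of the gas phase raises the barrier, counted from the separated molecules, by 2.1 kcal/mol. The balance of the whole step is a reaction energy of 0.9 kcal/mol at ωB97M-V/def2-TZVP//B3LYP-D3(BJ)/def2-SVP in the gas phase, in electronic energy, between the separate, relaxed molecules of the two sides. Level after level on the same structures (the saddle point and the minima on both sides, from B3LYP-D3(BJ)/def2-SVP), the barrier in electronic energy above the separated molecules in the gas phase reads 16.2 kcal/mol at B3LYP-D3(BJ)/def2-SVP, 23.0 kcal/mol at B3LYP/6-31G(d), 18.5 kcal/mol at ωB97X-D/def2-SVP, 22.3 kcal/mol at ωB97X-D/def2-TZVP and 20.6 kcal/mol at ωB97M-V/def2-TZVP. The blind forecast of 20.0 kcal/mol for the barrier in electronic energy above the separated molecules at ωB97M-V/def2-TZVP//B3LYP-D3(BJ)/def2-SVP in the gas phase was 0.6 kcal/mol too low, which counts as a hit.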